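Take the bonds to be made and broken in `C[C:1]#[N+:4][CH2-:7].C[C:9]#[C:5]Br>>C[C:1]1=[N:4][CH2:7][C:5](Br)=[C:9]1C`: C1-C9 and C7-C5 form, and none breaks. As drawn, from left to right, this step is a 1,3-dipolar cycloaddition of a nitrile ylide to an alkyne. What do you have on the left? One molecule is the nitrile ylide: C1 carries a methyl group and is triple-bonded to N4, which bears the formal positive charge, and N4 is bonded to C7, a methylene end with the formal negative charge. The other is an alkyne with a methyl group on C9 and a bromine atom on C5. And on the right? The product is a neutral five-membered ring with one nitrogen in it. The new bond C1-C9 joins the two ring carbons that carry methyl groups, and the new bond C7-C5 joins the methylene carbon to the carbon with the bromine. What of the multiple bonds? C9-C5, triple in the alkyne, is a double bond in the product, and the carbon-nitrogen triple bond of the ylide is a double bond between C1 and N4. Reaction energies are differences between the separate, relaxed molecules of the two sides; both levels are run on one set of geometries, from B3LYP-D3(BJ)/def2-SVP; all energies are electronic energies in the gas phase. The reaction energy of this step is -98.9 kcal/mol at B3LYP-D3(BJ)/def2-SVP, -94.4 kcal/mol at B3LYP-D3(BJ)/def2-TZVP, a shift of +4.5 kcal/mol. In this class, with 296 steps counted, shifts run from +5.1 kcal/mol to +6.4 kcal/mol in eight cases of ten, with a median of +5.6 kcal/mol; this step is among those counted and lies under that span. With a further step of this class in hand, the class's rule gives its reaction energy at B3LYP-D3(BJ)/def2-TZVP as the one at B3LYP-D3(BJ)/def2-SVP plus 5.6 kcal/mol, usually to within 0.8 kcal/mol, as far as that span reaches from the median; that margin is on the change of level alone. On this step: -98.9 kcal/mol plus 5.6 kcal/mol gives -93.3 kcal/mol; at B3LYP-D3(BJ)/def2-TZVP the calculation gives -94.4 kcal/mol; 1.1 kcal/mol apart, outside the margin.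

How often such an estimate holds was counted on some computed cases of the class; for further cases it may hold less often.

With the geometries unchanged, a better level, ωB97M-V/def2-TZVP, gives this step a reaction energy of -102.9 kcal/mol.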